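The forecaster had the drawn reaction and its changing bonds, and it had none of the calculated numbers. The reaction as drawn is `c1[n:8]cc(c(c1)-c1nccc2n1nc(n2)N)C.c1([CH2:7][Br:6])ccc(F)cc1>>n1c(n2nc(nc2cc1)N)-c1c(C)c[n+:8](cc1)[CH2:7]c1ccc(F)cc1.[Br-:6]`. The substrate `c1cc2n(nc(N)n2)c(-c2cc[n:8]cc2C)n1` holds N8 in a six-membered ring, and the fluorobenzyl bromide `[Br:6][CH2:7]c1ccc(F)cc1` has Br6 on the methylene carbon C7. In the product `n1ccc2nc(nn2c1-c1c(c[n+:8]([CH2:7]c2ccc(cc2)F)cc1)C)N`, N8 carries C7 and a formal positive charge, and bromide `[Br-:6]` stands as the second product. Two bonds change: N8-C7 forms and C7-Br6 breaks.

What happens here is a displacement of halide from an alkyl halide by the ring nitrogen of a pyridine-type heteroarene.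

The forecaster reasoned that two neutral molecules would give a cation and an anion, with only their mutual attraction to offset the charge separation. It reasoned that this would push the barrier up. The forecaster thought the benzylic position would help, with the ring spreading charge at C7 and a weak carbon-bromine bond. The forecaster judged that the fused ring system para to N8 would reduce the nucleophilicity of N8, and it thought the amino group and the large polarisable system would offset some of this. The forecaster assumed that attraction between the two molecules would also bring the transition state energy down. The forecaster pictured a late, ion-pair-like transition state and expected C7-Br6 to be strongly stretched. The forming N8-C7 bond should stay longer than in the product, and the forecaster reasoned that a benzylic carbon would tolerate loose substitution.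

Geometries and energies rest on OrbMol v2, which is a neural network potential. The scale is gas-phase electronic energy, from the isolated molecules, unless said otherwise.

The calculation gives this step a barrier of 23.2 kcal/mol. The blind guess of 18.0 kcal/mol for the barrier lies 5.2 kcal/mol under the calculated value. A single starting conformer lies behind the barrier.

Now for the saddle point itself. GFN2-xTB gave charges and Wiberg bond orders. How far have the two bonds come? The saddle point carries N8-C7 with a bond order of 0.39 at the transition state and C7-Br6 with a bond order of 0.41. As for charge, the substrate has given up charge at the transition state, and the fluorobenzyl bromide has taken up charge at the saddle point.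

The lengths come next. For the forming bond, the product side shows N8-C7 measuring 1.49 Å in the path's last minimum, and the computed saddle point shows an N8-C7 separation of 1.93 Å at the saddle. The guess of 2.08 Å for N8-C7 is 0.15 Å longer than the calculated value. For the breaking carbon-bromine bond, the reactant side shows a C7-Br6 length of 1.96 Å in the path's first minimum, and the saddle point has C7-Br6 at 2.60 Å at the transition state. The guess of 2.50 Å for C7-Br6 is 0.10 Å shorter than the calculated value. The potential stands in for ωB97M-V/def2-TZVPD.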